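In `FC(F)(F)[C:5]([CH:2]=[CH2:3])=[CH2:9].C/[N:8]=[CH:4]/C1CC1>>C[N:8]1[CH2:9][C:5](C(F)(F)F)=[CH:2][CH2:3][C@@H:4]1C1CC1` a trifluoromethyl group sits on C5, which is bonded to the methylene end C9 and to C2 of the vinyl group, whose far end C3 carries no substituent. In the other partner a methyl group sits on N8 and a cyclopropyl group on C4. The bonds C3-C4 and C9-N8 form and close a six-membered ring. C2-C5 rises to a double bond, while C3-C2, C5-C9 and C4-N8 each drop to a single bond.

As drawn, from left to right, this step is a hetero-Diels-Alder reaction of a diene with a heterodienophile.

The forecaster reasoned that the trifluoromethyl group would draw electron density out of the diene and make it a poor partner for an imine whose nitrogen carries only an alkyl group. It reasoned that neither component would be strongly polarised toward the other, and that the diene would pay a further cost to reach the conformation it needs. The barrier should then stand above that of a simple hydrocarbon diene with a reactive dienophile. For the overall energy change, the forecaster reasoned that two pi bonds would be traded for two sigma bonds. It thought the weaker carbon-nitrogen double bond would make the imine a reasonably willing dienophile. The step should be clearly exothermic, though somewhat less so than the all-carbon case.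

Here the level is ωB97M-V/def2-TZVP//B3LYP-D3(BJ)/def2-SVP in the gas phase, energies are told in electronic energy and a barrier is measured from the separated molecules, save where something else is named. The path computed for this step runs through the endo saddle point, though the exo one is lower in energy.

The calculation gives the saddle point a 21.1 kcal/mol barrier above the separated molecules, in electronic energy at ωB97M-V/def2-TZVP//B3LYP-D3(BJ)/def2-SVP in the gas phase. Concerning this height, the blind forecast of 27.0 kcal/mol for the barrier in electronic energy above the separated molecules at ωB97M-V/def2-TZVP//B3LYP-D3(BJ)/def2-SVP in the gas phase came out 5.9 kcal/mol too high.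

The next kind of energy brings in vibration, and with it the saddle point has a 22.7 kcal/mol barrier above the separated molecules, in electronic energy with zero-point energy at ωB97M-V/def2-TZVP//B3LYP-D3(BJ)/def2-SVP in the gas phase. The enthalpy of activation is the enthalpy difference between the saddle point and the starting point of the count. For this step it comes out as a 22.2 kcal/mol barrier above the separated molecules, in enthalpy at ωB97M-V/def2-TZVP//B3LYP-D3(BJ)/def2-SVP in the gas phase. Free energy then gives a 35.5 kcal/mol barrier above the separated molecules, in free energy (harmonic, 1 atm) at ωB97M-V/def2-TZVP//B3LYP-D3(BJ)/def2-SVP in the gas phase. Treating the low modes after Grimme gives a 36.4 kcal/mol barrier above the separated molecules, in free energy (low modes after Grimme, 1 atm) at ωB97M-V/def2-TZVP//B3LYP-D3(BJ)/def2-SVP in the gas phase. The change of standard state gives a 33.6 kcal/mol barrier above the separated molecules, in free energy (harmonic, 1 M) at ωB97M-V/def2-TZVP//B3LYP-D3(BJ)/def2-SVP in the gas phase. With the low modes after Grimme, that standard state gives a 34.5 kcal/mol barrier above the separated molecules, in free energy (low modes after Grimme, 1 M) at ωB97M-V/def2-TZVP//B3LYP-D3(BJ)/def2-SVP in the gas phase.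

A second starting point puts the climb at a 25.2 kcal/mol barrier above the complex of the two partners, in electronic energy at ωB97M-V/def2-TZVP//B3LYP-D3(BJ)/def2-SVP in the gas phase. Counted from the same complex, the free energy with low modes after Grimme gives a 28.5 kcal/mol barrier above the complex of the two partners, in free energy (low modes after Grimme, 1 atm) at ωB97M-V/def2-TZVP//B3LYP-D3(BJ)/def2-SVP in the gas phase. Counted from the complex of the two partners the barrier in electronic energy at B3LYP-D3(BJ)/def2-SVP in the gas phase is 5.8 kcal/mol higher than counted from the separated molecules. Keep basis-set superposition in mind: with a double-zeta basis, partners that sit close use each other's basis functions, so the complex and the saddle point both come out a few kcal/mol too low relative to the separated molecules.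

The step has a reaction energy of -30.7 kcal/mol between the minima at the two ends of the path, in electronic energy at ωB97M-V/def2-TZVP//B3LYP-D3(BJ)/def2-SVP in the gas phase. The same path shows a reaction energy of -28.9 kcal/mol between the minima at the two ends of the path, in electronic energy at B3LYP-D3(BJ)/def2-SVP in the gas phase. The two sides show a reaction energy of -36.1 kcal/mol between the separate, relaxed molecules of the two sides, in electronic energy at ωB97M-V/def2-TZVP//B3LYP-D3(BJ)/def2-SVP in the gas phase. The blind forecast of -28.0 kcal/mol for the reaction energy in electronic energy between the separate, relaxed molecules of the two sides at ωB97M-V/def2-TZVP//B3LYP-D3(BJ)/def2-SVP in the gas phase came out 8.1 kcal/mol too high.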